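`CC(=O)[N-:2][N+:9](C)=[CH2:6].C/[CH:3]=[CH:8]/[N+](=O)[O-]>>CC(=O)[N:2]1[N:9](C)[CH2:6][C@H:3](C)[C@H:8]1[N+](=O)[O-]`

`CC(=O)[N-:2][N+:9](C)=[CH2:6].CS(=O)(=O)/[CH:8]=[CH:3]/C>>CC(=O)[N:2]1[N:9](C)[CH2:6][C@H:3](C)[C@H:8]1S(C)(=O)=O`

One class holds both reactions shown: taken from left to right as drawn, either one is a 1,3-dipolar cycloaddition of an azomethine imine to an alkene.

Same in both: the left-hand side holds one azomethine imine, `CC(=O)[N-:2][N+:9](C)=[CH2:6]`. N2 carries the acetyl group and a formal negative charge; N9 carries a methyl group and a formal positive charge, and is double-bonded to the methylene carbon C6. Its partner is a trans alkene with the double bond C3-C8, and C3 bears a methyl group. The right-hand side of each reaction is a single molecule, a saturated five-membered ring running N2, N9, C6, C3, C8. Two bonds are new there: C6-C3 forms and N2-C8 forms. C6-N9 drops to a single bond, and C3-C8 drops to a single bond. The formal charges on N2 and N9 are gone, and no pair of atoms loses its link entirely. C3 and C8 are drawn as stereocentres on the right-hand side.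

Now the one change. The nitro member has a nitro group on C8, `C/[CH:3]=[CH:8]/[N+](=O)[O-]`; the methylsulfonyl member has a methylsulfonyl group there, `CS(=O)(=O)/[CH:8]=[CH:3]/C`. C8 is one of the atoms whose bonds change, and the group sits directly on it on both sides; on the right-hand side, C8 is the ring carbon bonded to N2.

Lower means more negative or less positive, and a lower member is named only where the two differ by more than 1.0 kcal/mol; the reaction energies compared are electronic ones, from the single level B3LYP-D3(BJ)/def2-SVP; structures are not part of the comparison: reactants and products are the gas-phase ones in both media; a reaction energy is, for both members, the difference between the separate, relaxed molecules of the two sides, left-hand side subtracted from right-hand side.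

The nitro member has a reaction energy of -45.5 kcal/mol in the gas phase, the methylsulfonyl member one of -56.8 kcal/mol, so that the methylsulfonyl member lies 11.3 kcal/mol lower.

Taken in a conductor-like polarizable continuum model of acetonitrile, the reaction energy is -41.8 kcal/mol in the nitro member's case and -50.0 kcal/mol in the methylsulfonyl member's; the methylsulfonyl member's reaction energy is the lower of the two, by 8.2 kcal/mol.

Run the methylsulfonyl member's reaction forwards and the nitro member's backwards, on paper: the energy of that exchange is the methylsulfonyl member's reaction energy less the nitro member's.

The step from the gas phase to the conductor-like model of acetonitrile changes the reaction energy of the nitro member by +3.7 kcal/mol and that of the methylsulfonyl member by +6.8 kcal/mol; with its sign, the difference is -11.3 kcal/mol before and -8.2 kcal/mol after the change, 3.1 kcal/mol apart.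

The count for this class covers 288 pairs built from 303 reactions: 0.8 kcal/mol is the median size of a difference's change, 5.5 kcal/mol that of a reaction energy's shift; in eight pairs out of ten the change is 1.6 kcal/mol or less; for the 200 pairs that can be ranked in the gas phase, the ranking in the conductor-like model of acetonitrile is the same in 165, reversed in 3 and too close to call in 32; the pairs counted for the class include this pair.

For one more pair from the class, the difference in the gas phase is kept as the estimate in the conductor-like model of acetonitrile, with 1.6 kcal/mol either way covering eight cases out of ten; of the 200 ranked pairs the ranking survives in 165; for a single reaction energy the median shift is 5.5 kcal/mol: at least twice a difference's 0.8 kcal/mol; agreement between the two settings is counted; the accuracy of the continuum model is a separate matter.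

Carried over unchanged, this pair's difference would be off by 3.1 kcal/mol, outside the 1.6 kcal/mol allowed; the ranking is the same both times: the methylsulfonyl member lies lower in the gas phase and in the conductor-like model of acetonitrile.

How often such an estimate holds was counted on some computed cases of the class; for further cases it may hold less often.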